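Which groups sit on the reacting atoms can be read straight off the drawing: `COC(OC)c1ccc(-[c:2]2[n:5][n:4][n:7](C)[n:6]2)o1>>COC(OC)c1ccc([C:2]#[N+:6][N-:7]C)o1.[N:5]#[N:4]`. As drawn, from left to right, this step is a loss of dinitrogen from a 2-substituted tetrazole to a nitrile imine.

The tetrazole is a five-membered ring of one carbon and four nitrogens. C2 is its carbon, and it carries a furan ring through a carbon-carbon bond. N7 carries the methyl group. The ring runs from C2 to N5, on to N4, N7 and N6, and back to C2, and this places N7 between N4 and N6. N4, N5 and N6 bear no substituent. In the furan, the carbon bonded to C2 stands next to the ring oxygen. The carbon on the other side of that oxygen bears a dimethoxymethyl group, an acetal carbon with one hydrogen and two methoxy groups.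

The product side has two molecules. One is dinitrogen, made up of N4 and N5 joined by a triple bond. The other is the nitrile imine, which holds all the remaining atoms. In it, C2 bears the furan and is drawn with a triple bond to N6. N6 has a formal positive charge. N6 is bonded to N7, which bears the methyl group and a formal negative charge. The two bonds that break are C2-N5 and N7-N4, both in the ring. No bond joins two atoms that were apart in the reactant.

All energies are electronic energies in the gas phase; each reaction energy is taken between the separate, relaxed molecules of the two sides; only the level of the energy changes: the geometries are those of B3LYP-D3(BJ)/def2-SVP. From M06-2X/def2-TZVP to ωB97M-V/def2-TZVP this step's reaction energy goes from 21.9 kcal/mol to 24.9 kcal/mol: a shift of +3.0 kcal/mol. Over 274 counted steps of this class, the shift has a median of +3.6 kcal/mol, eight of ten from +3.0 kcal/mol to +5.4 kcal/mol; among those counted, this step lies at the lower end of that span. As to a further step of the class, the reaction energy at ωB97M-V/def2-TZVP is estimated as the one at M06-2X/def2-TZVP plus 3.6 kcal/mol, usually to within 1.8 kcal/mol, that span's farthest reach from its median; the margin tells how well the one level can stand in for the other in this class, not how accurate either is. For this step the rule yields 21.9 kcal/mol plus 3.6 kcal/mol, that is 25.5 kcal/mol; the value computed at ωB97M-V/def2-TZVP is 24.9 kcal/mol; the difference, 0.6 kcal/mol, is inside the margin.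

How often such an estimate holds was counted on some computed cases of the class; for further cases it may hold less often.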